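Study note on one step, drawn with its labels: `CCOc1cc2c(c[c:9]1[Cl:2])nc(SCCn1ccnc1)n2C.c1cc[n-:3]c1>>CCOc1cc2c(c[c:9]1-[n:3]1cccc1)nc(SCCn1ccnc1)n2C.[Cl-:2]`.

First look at the structures: the forecaster thought the ring substituents would give the attack of N3 on C9 no help. It reasoned that the ethoxy group next to C9 would donate into the ring and repel the incoming anion. The forecaster argued that the methylated ring nitrogen para to C9 would push electron density toward the carbon under attack. The forecaster judged that the imine-like nitrogen meta to C9 would offer only modest inductive withdrawal. Pyrrolide should be a weak nucleophile with a delocalised charge.

For the barrier, the forecaster reasoned that the attraction between the anion and the substrate would offset part of the intrinsic barrier. It argued that going from two species to one would cost translational and rotational entropy, and that this cost would add to the free energy barrier. The forecaster concluded that the free energy barrier would lie above the electronic one.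

For the geometry, the forecaster reasoned that the poor nucleophile and the electron-rich ring would call for substantial bond formation at the transition state. It expected C9-N3 to be substantially formed and C9-Cl2 clearly stretched at the transition state.

Back to what the drawing alone fixes. The pyrrolide is a five-membered ring. In the reactants the formal negative charge sits on N3, and in the products it sits on Cl2. C9-N3 forms and C9-Cl2 breaks in the same step.

The drawing shows an attack of an anionic nucleophile on an aromatic carbon that bears a halogen.

Geometries and energies come from OrbMol v2, a neural network potential.

Read free energy (298 K, 1 atm, low modes after Grimme), gas phase, counted from the separated molecules, unless said otherwise.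

How high is the step? The calculation arrives at a barrier that comes to 21.6 kcal/mol. The blind forecast of 30.0 kcal/mol for the barrier was 8.4 kcal/mol too high. Between the two sides stands a -29.2 kcal/mol reaction energy between the separate, relaxed molecules of the two sides. Only one starting conformer was followed.

Now the saddle point itself. Charges and Wiberg bond orders are those of GFN2-xTB. The two changing bonds appear there as C9-N3 with a bond order of 0.49 at the transition state and C9-Cl2 with a bond order of 0.86.

Then the lengths. For the forming bond, the optimised structure has a C9-N3 distance of 1.87 Å at the transition state. The forecast of 1.86 Å for C9-N3 was 0.01 Å too short. For comparison, the product side has a C9-N3 distance of 1.43 Å at the product end of the path.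

The breaking bond remains. The calculation has a C9-Cl2 distance of 1.74 Å at the reactant end of the path, beside a C9-Cl2 distance of 1.83 Å at the transition state. The forecast of 2.17 Å for C9-Cl2 was 0.34 Å too long. The potential was trained to reproduce ωB97M-V/def2-TZVPD. To match DFT on steps of this kind, the energy of the saddle point was lowered by three tenths of a kcal/mol.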